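In `COc1cccc(/[CH:5]=[CH:7]/[CH2:1][N:2]=[N+:9]=[N-:6])c1>>COc1cccc([C@H:5]([CH:7]=[CH2:1])[N:6]=[N+:9]=[N-:2])c1`, one bond has to be made and one has to be broken: N6-C5 forms and N2-C1 breaks. Read atom by atom, the chain of three nitrogens keeps N9 in its middle, with the formal positive charge there on both sides. In the reactant, N2 ties the chain to C1, a methylene carbon, and N6 is the free end with the formal negative charge. In the product, N6 is the nitrogen on C5, and N2 is the free end with that charge. The carbon skeleton has its own change: C1-C7 rises to a double bond and C7-C5 drops to a single bond. C5 stays on the benzene ring, whose methoxy group stands meta to the side chain and takes no part in any drawn change. In the product C5 carries four different substituents, and C1 is the methylene end of a vinyl group.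

As drawn, from left to right, this step is a [3,3]-sigmatropic shift of an allylic azide (Winstein rearrangement).

The saddle point and the minima on both sides were optimised at B3LYP-D3(BJ)/def2-SVP in the gas phase, and every other level named here is a single point on those structures. Two questions are open: how high is the barrier, and what does each of the other levels give for this same saddle point? Energies are given in electronic energy at B3LYP-D3(BJ)/def2-SVP in the gas phase, unless something else is named, and a barrier is counted from the reactant at its lowest located minimum. The optimised structures give the step a 25.1 kcal/mol barrier in electronic energy above the reactant at its lowest located minimum at B3LYP-D3(BJ)/def2-SVP in the gas phase. Reactant and product are set apart by a reaction energy of 3.5 kcal/mol in electronic energy between the separate, relaxed molecules of the two sides at B3LYP-D3(BJ)/def2-SVP in the gas phase.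

The next level to ask about keeps the basis set: what does B3LYP/def2-SVP give on these structures? The step now has a 28.0 kcal/mol barrier in electronic energy above the reactant at its lowest located minimum at B3LYP/def2-SVP//B3LYP-D3(BJ)/def2-SVP in the gas phase. Its two sides are set apart by a reaction energy of 5.6 kcal/mol in electronic energy between the separate, relaxed molecules of the two sides at B3LYP/def2-SVP//B3LYP-D3(BJ)/def2-SVP in the gas phase. In electronic energy in the gas phase, the change from B3LYP-D3(BJ)/def2-SVP to B3LYP/def2-SVP//B3LYP-D3(BJ)/def2-SVP raises the barrier, counted from the reactant at its lowest located minimum, by 2.9 kcal/mol.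

What happens when the basis set alone is exchanged, as in B3LYP-D3(BJ)/def2-TZVP? Here the calculation arrives at a 22.6 kcal/mol barrier in electronic energy above the reactant at its lowest located minimum at B3LYP-D3(BJ)/def2-TZVP//B3LYP-D3(BJ)/def2-SVP in the gas phase. The two sides of the step come with a reaction energy of 3.8 kcal/mol in electronic energy between the separate, relaxed molecules of the two sides at B3LYP-D3(BJ)/def2-TZVP//B3LYP-D3(BJ)/def2-SVP in the gas phase. In electronic energy in the gas phase, the change from B3LYP-D3(BJ)/def2-SVP to B3LYP-D3(BJ)/def2-TZVP//B3LYP-D3(BJ)/def2-SVP lowers the barrier, counted from the reactant at its lowest located minimum, by 2.5 kcal/mol.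

Another functional enters with M06-2X/6-31G(d), which carries another basis set as well. What does it give for the same structures? The saddle point stands at a 28.9 kcal/mol barrier in electronic energy above the reactant at its lowest located minimum at M06-2X/6-31G(d)//B3LYP-D3(BJ)/def2-SVP in the gas phase. For the two sides there is a reaction energy of 2.9 kcal/mol in electronic energy between the separate, relaxed molecules of the two sides at M06-2X/6-31G(d)//B3LYP-D3(BJ)/def2-SVP in the gas phase. In electronic energy in the gas phase, the change from B3LYP-D3(BJ)/def2-SVP to M06-2X/6-31G(d)//B3LYP-D3(BJ)/def2-SVP raises the barrier, counted from the reactant at its lowest located minimum, by 3.8 kcal/mol.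

One level remains: what does M06-2X/def2-TZVP give? The step here has a 29.1 kcal/mol barrier in electronic energy above the reactant at its lowest located minimum at M06-2X/def2-TZVP//B3LYP-D3(BJ)/def2-SVP in the gas phase. Reactant and product come with a reaction energy of 2.8 kcal/mol in electronic energy between the separate, relaxed molecules of the two sides at M06-2X/def2-TZVP//B3LYP-D3(BJ)/def2-SVP in the gas phase. In electronic energy in the gas phase, the change from B3LYP-D3(BJ)/def2-SVP to M06-2X/def2-TZVP//B3LYP-D3(BJ)/def2-SVP raises the barrier, counted from the reactant at its lowest located minimum, by 4.0 kcal/mol.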